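`CCO[C:1]1=[CH:4][CH:7]=[CH:2][C@@H:6]1[SiH:9](C)C`

Si9-C2 has to form and Si9-C6 has to break, and the ring shifts its double bonds in the same step: C6-C1 rises to a double bond, C7-C4 rises to a double bond, C2-C7 drops to a single bond and C4-C1 drops to a single bond. Written with atom labels, the reaction is `CCO[C:1]1=[CH:4][CH:7]=[CH:2][C@@H:6]1[SiH:9](C)C>>CCO[C:1]1=[CH:6][C@@H:2]([SiH:9](C)C)[CH:7]=[CH:4]1`.

The starting material is `CCO[C:1]1=[CH:4][CH:7]=[CH:2][C@@H:6]1[SiH:9](C)C`, a cyclopentadiene that carries an ethoxy group and a dimethylsilyl group. Its ring has five carbon atoms: four of them belong to two double bonds, and one is saturated. Going round the ring, the labels run C1, C4, C7, C2, C6 and back to C1. C1 carries the ethoxy group through its oxygen and has no hydrogen. C4, C7 and C2 each carry one hydrogen. C6 is the saturated carbon: it carries one hydrogen and Si9, and it is a stereocentre as drawn. Si9 carries one hydrogen and two methyl groups. The two ring neighbours of C6 are C1, with the ethoxy group, and C2, with its hydrogen. In this step the silicon goes to C2.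

No atom leaves and none comes in, so the product is an isomer of the starting material. The ethyl of the ethoxy group, the two methyl groups and the hydrogen on silicon stand unchanged on both sides of the arrow.

The product is `CCOC1=C[C@@H]([SiH](C)C)C=C1`, or with labels `CCO[C:1]1=[CH:6][C@@H:2]([SiH:9](C)C)[CH:7]=[CH:4]1`. Si9 keeps its hydrogen and its two methyl groups and now stands on C2, which is the saturated carbon of the product ring, bears one hydrogen and is a stereocentre as drawn. C6 keeps its hydrogen and now belongs to a double bond, between C1 and C2 in the ring. The ethoxy group stays on C1. C4 and C7 keep their hydrogens. In the starting material, the carbons bearing the ethoxy and silyl groups are neighbours; in the product, C6 stands between them.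

For this reaction's class there is a card, counted over 43 reactions that we computed ourselves; as drawn, each is a [1,5]-sigmatropic shift of a silyl group around a cyclopentadiene ring, and each has a path that joins its two ends; all of them are computed here along the path that moves the silyl group from the saturated ring carbon to the neighbouring ring carbon on the side away from the ring's other group, and start from a 5-(dimethylsilyl)cyclopentadiene with a group at position 1, a 5-silylcyclopentadiene with a group at position 1 or a 5-(trimethylsilyl)cyclopentadiene with a group at position 1. At ωB97M-V/def2-TZVP//B3LYP-D3(BJ)/def2-SVP in the gas phase, all energies are electronic; a barrier counts from the minimum at the reactant end of the path. Eight of ten barriers of the card lie between 12.3 kcal/mol and 14.3 kcal/mol; the median is 12.8 kcal/mol. With each member left out in turn, the median of the others misses its barrier by 0.7 kcal/mol on the mean and comes within two kcal/mol for 91% of them. This reaction's own estimate, made without it, is 12.8 kcal/mol. The calculation gives a barrier of 15.6 kcal/mol. Among the card's barriers this one lies over the upper end of the span that holds eight of ten. The estimate missed by 2.8 kcal/mol, too low; that is larger than the card's mean error of 0.7 kcal/mol. At the saddle point, Si9-C2: between 2.14 Å and 2.20 Å in eight of ten of the card's reactions, 2.15 Å by the card's estimate, 2.15 Å in the calculation; Si9-C6: between 2.14 Å and 2.19 Å in eight of ten of the card's reactions, 2.16 Å by the card's estimate, 2.17 Å in the calculation. As judged by how far its bonds have changed, the saddle point is central.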